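What do these two molecules become, atom by atom, and what does the step come to? Start with the groups at the reacting atoms in `CO[C:2]1=[CH:4][CH:1]=[CH:3]C1.C[N:5]=[O:9]>>CO[C@:2]12C[C@H:3]([CH:1]=[CH:4]1)[N:5](C)[O:9]2`. The diene `CO[C:2]1=[CH:4][CH:1]=[CH:3]C1` is a five-membered ring with a methoxy group on C2 and a hydrogen on C3, and the ring's methylene group stands next to both of these atoms. The double bonds of this ring are C4-C2 and C3-C1. The partner `C[N:5]=[O:9]` carries a methyl group on N5, and N5-O9 is its double bond.

The step drawn here, read from left to right, is a hetero-Diels-Alder reaction of a diene with a heterodienophile.

The left side holds two separate molecules, and the right side holds one, the bicyclic `CO[C@@:2]12[CH:4]=[CH:1][C@@H:3](C1)[N:5](C)[O:9]2`. Two bonds form, C3-N5 and C2-O9. C4-C2 drops to a single bond. C3-C1 drops to a single bond. C1-C4 rises to a double bond. N5-O9 drops to a single bond. As drawn, O9 ends up on the carbon that bears the methoxy group, which puts two oxygen atoms on C2, and N5 ends up on C3, the carbon with the hydrogen. The product has a six-membered ring made of C2, C4, C1, C3, N5 and O9, and the methylene group bridges C2 and C3 across that ring.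

In this class two molecules become one; everything here is at B3LYP-D3(BJ)/def2-SVP in the gas phase, the geometries and harmonic frequencies too; the two reaction energies told here are taken between the separate, relaxed molecules of the two sides, as the product side's energy less the reactant side's. This step's reaction energy: -19.1 kcal/mol in electronic energy, -14.5 kcal/mol with zero-point energy; the correction is +4.6 kcal/mol. Every vibration keeps some energy even at absolute zero, its zero-point energy; where two molecules join, part of their translation and rotation turns into new vibrations, which add to the product side's zero-point energy. Leaving the class aside and counting all 22,029 computed steps in which two molecules become one, none larger than 28 non-hydrogen atoms, the corrections centre on a median of +4.5 kcal/mol, with four in five between +3.4 kcal/mol and +5.6 kcal/mol; so a step of no known class is estimated by its electronic reaction energy plus 4.5 kcal/mol, with 1.1 kcal/mol as the margin. That count is mostly of cycloadditions, though, and a whole class of any kind can lie outside its margin. Among 648 counted steps of this class the median correction is +5.0 kcal/mol; +3.4 kcal/mol to +5.7 kcal/mol holds four in five; the step told here stands inside that range. The class's rule gives a further step's reaction energy with zero-point energy as its electronic reaction energy plus 5.0 kcal/mol, give or take 1.6 kcal/mol (how far that range reaches from its median); both margins are on the correction between the two kinds of energy, neither on the level's own error. For this step the count of molecules alone leads to -14.6 kcal/mol, the calculation to -14.5 kcal/mol: a gap of 0.1 kcal/mol, inside the count's margin of 1.1 kcal/mol. With the class known, -19.1 kcal/mol plus 5.0 kcal/mol comes to -14.1 kcal/mol, which leaves 0.4 kcal/mol to the computed -14.5 kcal/mol, inside the class's margin of 1.6 kcal/mol; on this step the rule by the count of molecules is the closer of the two.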